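Student: In `C[C:7](=O)[NH:6][C:4](N)=[O:2]>>[H]/[N:6]=[C:4](\N)[O:2][C:7](C)=O`, what has to happen at the labelled atoms, and how high is the barrier?

Tutor: The bond to make is C7-O2, and the bond to break is N6-C7. A carbon-oxygen bond forms, a carbon-nitrogen bond breaks, a carbon-nitrogen single bond becomes a double bond and a carbon-oxygen double bond becomes a single bond: this pattern the step shares with the other members of its class, steps that start from one molecule, all from two public data sets, all recomputed at one level. The class takes in which changing bonds share an atom and leaves out all else in a structure; in size the members go up to 10 non-hydrogen atoms.

Start with the reactant, which is acetylurea: a urea with an acetyl group on one of its two nitrogens. C7 is the acetyl carbon, and it bears a methyl group, a carbonyl oxygen that carries no label, and N6. N6 stands in the middle of the chain, bonded to C7 and to C4, and it bears one hydrogen. C4 is the urea carbon: besides N6, it bears an amino group and, by a double bond, O2. O2 is a terminal oxygen, bonded to C4 alone.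

Read along the chain and you meet C7, N6, C4 and O2 in a row, and the new bond joins the two ends of that row. At the saddle point these reacting atoms form a ring of four atoms. The acetyl group passes from N6 to O2 within the one molecule.

The product is an isourea with the acetyl group on oxygen. O2 now links C4 and C7, N6-C4 rises to a double bond, C4-O2 drops to a single bond, and N6 bears only C4 and its hydrogen.

Measured from the minimum at the reactant end of the path, the two barriers share one level, B3LYP-D3(BJ)/def2-SVP, which also gave geometries and harmonic frequencies; the gas counts as ideal, 1 atm, 298.15 K; in this class one molecule passes through the saddle point. A Gibbs free energy of activation adds to the electronic barrier the changes in zero-point energy, thermal enthalpy and, times minus the temperature, entropy. In electronic energy the barrier is 44.4 kcal/mol, in free energy 43.1 kcal/mol: this step's correction comes to -1.3 kcal/mol. 111 of this class's steps give a median correction of -2.3 kcal/mol; their middle four fifths span -3.1 kcal/mol to -1.1 kcal/mol; the step told here lies inside that range. To estimate a further step of this class, take 2.3 kcal/mol off its electronic barrier and expect to be within 1.2 kcal/mol, as for at least four in five counted steps. Here: 42.1 kcal/mol with the median correction, 43.1 kcal/mol by the calculation: 1.0 kcal/mol apart, inside the margin.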